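The bonds to make and break carry their atom labels in the drawing: `C[Si](C)(C)[C:6](/[CH:9]=[N:5]/C)=[N+:2]=[N-:7]>>C[Si](C)(C)[c:6]1[cH:9][n:5](C)[n:7][n:2]1`. The step drawn here, read from left to right, is a ring closure of an alpha-diazoimine to a 1,2,3-triazole. N5-N7 is the one new bond on the product side, and it joins the imine nitrogen to the end nitrogen of the diazo group. No pair of atoms bonded on the left comes apart on the right, so the drawing holds no bond that breaks outright. N5-C9, the imine double bond on the left, drops to a single bond. C9-C6, a single bond on the left, rises to a double bond, and C6-N2, a double bond on the left, drops to a single bond. The left-hand molecule is an open chain in which the diazo carbon, C6, is joined to the imine carbon, C9. Its diazo group carries a formal plus on N2 and a formal minus on N7, and these charges are gone on the right. The right-hand molecule is a neutral five-membered ring with three nitrogens in a row. The methyl group stands on N5, the imine nitrogen on the left and a ring nitrogen on the right. The trimethylsilyl group stands on C6, the diazo carbon on the left and a ring carbon on the right. A reaction energy here is the product side's energy less the reactant side's, taken between the reactant and the product, each at its lowest located minimum; throughout this class one molecule becomes another; geometries, harmonic frequencies and energies are all computed at B3LYP-D3(BJ)/def2-SVP in the gas phase. This step's reaction energy: -14.6 kcal/mol in electronic energy, -12.8 kcal/mol with zero-point energy; the correction is +1.8 kcal/mol. Every vibration keeps some energy even at absolute zero, its zero-point energy; as many molecules leave as entered, and what changes is how stiff the vibrations are. Across all classes, over 14,077 computed steps in which one molecule becomes another (none larger than 26 non-hydrogen atoms), the corrections have their median at 0.0 kcal/mol; -0.9 kcal/mol to +1.8 kcal/mol holds four in five; for a step whose class is not counted, that gives: the electronic reaction energy as it stands, margin 1.8 kcal/mol. Among 92 counted steps of this class the median correction is +2.1 kcal/mol; +1.8 kcal/mol to +2.5 kcal/mol holds four in five; the step told here stands at the lower end of that range. The class's rule gives a further step's reaction energy with zero-point energy as its electronic reaction energy plus 2.1 kcal/mol, give or take 0.4 kcal/mol, that range's farthest reach from its median; such a margin covers the correction alone and says nothing of how accurate either reaction energy is. On this step the coarser rule adds nothing: -14.6 kcal/mol against -12.8 kcal/mol computed, 1.8 kcal/mol apart, inside the coarser rule's margin of 1.8 kcal/mol. With the class's median instead, -14.6 kcal/mol plus 2.1 kcal/mol makes -12.5 kcal/mol, 0.3 kcal/mol away from the computed -12.8 kcal/mol, inside the class's margin of 0.4 kcal/mol; the nearer estimate is the class's.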